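Which bonds change in this step, and how high is the barrier that the calculation gives for it?

Let us take it slowly and begin with the drawing, where the labelled atoms show which groups sit on or next to the reacting atoms: `C[C@@:3]1(c2c(F)c(F)c(F)c(F)c2F)[CH:8]=[CH:7][O:9]1>>C/[C:3](c1c(F)c(F)c(F)c(F)c1F)=[CH:8]/[CH:7]=[O:9]`. The step drawn here, read from left to right, is a four-electron ring opening of a 2H-oxete.

The molecule on the left holds a four-membered ring, and that ring contains one oxygen atom and one carbon-carbon double bond. C3 is the ring carbon that has no hydrogen: it bears a methyl group and a pentafluorophenyl group, and its two ring bonds run to O9 and C8. With four different partners, C3 is a stereocentre, and the drawing gives it one definite configuration. C8 and C7 each carry one hydrogen and are joined by the double bond. The neighbours of O9 are C3 and C7.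

The molecule on the right is an open chain, an aldehyde whose carbonyl carbon is C7, with C8 next to it and a carbon-carbon double bond between C8 and C3. Across that double bond the drawing puts C7 trans to the methyl group.

Now the changes between the labelled atoms. O9-C3 breaks. O9-C7 rises to a double bond, the carbonyl of the aldehyde. C8-C3 rises to a double bond. C7-C8 drops to a single bond. C3 ends with three neighbours and is no longer a stereocentre.

The barriers told here are electronic energies, all at B3LYP-D3(BJ)/def2-SVP; the structures are the gas-phase ones throughout, and a solvent model is laid on them in single-point calculations; each barrier stands above the reactant at its lowest located minimum. The barrier of this step is 23.9 kcal/mol in the gas phase, 22.3 kcal/mol in a conductor-like polarizable continuum model of acetonitrile: a change of -1.6 kcal/mol. Taking the 318 counted steps of the class together, the barrier shifts by a median of -1.7 kcal/mol, in eight of ten steps by -2.4 kcal/mol to -0.8 kcal/mol; this step belongs to those counted and lies within that span. With a further step of the class in view, the barrier in the gas phase less 1.7 kcal/mol serves as the estimate of the one in the conductor-like model of acetonitrile; the margin on that is 0.9 kcal/mol, the span's greatest distance from the median; that margin is on the change of medium alone; with 0.9 kcal/mol of margin on 1.7 kcal/mol, eight cases of ten share the sign of the shift, while its size runs from -2.4 kcal/mol to -0.8 kcal/mol. For the step at hand, 23.9 kcal/mol less 1.7 kcal/mol gives 22.2 kcal/mol; the calculation in the conductor-like model of acetonitrile gives 22.3 kcal/mol; the gap, 0.1 kcal/mol, lies inside the margin; with nothing taken off the gap would be 1.6 kcal/mol.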